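`O=[S@:2]1[O:9][CH2:5][CH:7]=[CH:4][C@H:8]1C1CC1`

C8-S2 and C5-O9 are the two bonds that have to break in `O=[S@:2]1[O:9][CH2:5][CH:7]=[CH:4][C@H:8]1C1CC1>>O=[S:2]=[O:9].C1CC1/[CH:8]=[CH:4]/[CH:7]=[CH2:5]`. As drawn, from left to right, this step is a retro-hetero-Diels-Alder loss of sulfur dioxide from a sultine to a diene. The reactant is a six-membered ring, and read round from sulfur its members are S2, O9, C5, C7, C4 and C8. S2 is a stereocentre: besides its single bonds to O9 and C8, it carries a doubly bonded oxygen outside the ring. O9 is the ring oxygen, held between S2 and the methylene carbon C5. C7 and C4 each bear one hydrogen and share the ring's carbon-carbon double bond. C8 is the second stereocentre, bearing one hydrogen and a cyclopropyl group, and it is joined to both S2 and C4. Sulfur leaves with both its oxygens as sulfur dioxide, in which O9-S2 rises to a double bond. In the diene, C8-C4 and C7-C5 each rise to a double bond and C4-C7 drops to a single bond. The new C8-C4 double bond is drawn E, and C5 is now a terminal methylene carbon. Geometries from B3LYP-D3(BJ)/def2-SVP; on them electronic energies in the gas phase, barriers from the reactant at its lowest located minimum. This step's barrier reads 20.6 kcal/mol at B3LYP-D3(BJ)/def2-SVP and 25.6 kcal/mol at ωB97M-V/def2-TZVP, a move by +5.0 kcal/mol. Of its class 324 steps are computed alike: for them that move has a median of +5.6 kcal/mol, and eight of ten lie between +3.7 kcal/mol and +7.9 kcal/mol: this step lies inside that span. What carries over to a next step computed alike is the barrier at B3LYP-D3(BJ)/def2-SVP plus the class's median, with an allowance of 2.3 kcal/mol, as an estimate of the barrier at ωB97M-V/def2-TZVP: eight of ten or more of the counted steps lay inside. Left as it stands, this step's 20.6 kcal/mol at B3LYP-D3(BJ)/def2-SVP lies 5.0 kcal/mol from its barrier at ωB97M-V/def2-TZVP; once the median is added the distance is 0.6 kcal/mol (the sum: 26.2 kcal/mol): within the allowance. This step is one of the 324 steps counted.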